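What could the forecaster see, and what stayed hidden from it? It saw the structures, the bonds that change, the level and the medium. No calculated length, charge or energy lay before it.

The step is `Cl/[CH:3]=[CH:7]/[CH:2]=[CH2:9].Fc1c(F)c(F)c(C[CH:4]=[O:1])c(F)c1F>>Fc1c(F)c(F)c(C[C@@H:4]2[C@@H:3](Cl)[CH:7]=[CH:2][CH2:9][O:1]2)c(F)c1F`. The step drawn here, read from left to right, is a hetero-Diels-Alder reaction of a diene with a heterodienophile. Partner A is `[CH2:9]=[CH:2]/[CH:7]=[CH:3]/Cl`, which bears C2, C3, C7 and C9, and partner B is `[O:1]=[CH:4]Cc1c(F)c(F)c(F)c(F)c1F`, which bears O1 and C4.

The drawing settles a few things at once. C3 carries the chlorine, C9 is the unsubstituted methylene end of the diene, and C4 is the aldehyde carbon, joined through a methylene to the pentafluorophenyl ring. Two bonds form: C3-C4 and C9-O1. C7-C2 rises to a double bond, while C3-C7, C2-C9 and C4-O1 each drop to a single bond. The product ring holds six atoms, with the chlorine on C3 and the pentafluorobenzyl group on C4.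

What remained to be reasoned out? To the forecaster the carbonyl carbon was the electrophilic site. It reasoned that the chlorine-bearing end should be the more nucleophilic terminus of the diene, which is probably a mistake, as chlorine is a weak π donor and favours the far end, C9. The forecaster concluded that the carbon-carbon bond should be the shorter of the two at the transition state, and that the carbon-oxygen bond should stay well stretched. The forecaster judged the aldehyde a plain one, with the pentafluorophenyl ring insulated by the methylene. The forecaster thought the diene only mildly activated, and it reasoned from these two points to a figure for the barrier. The forecaster reasoned that a fairly short bond, a long one and a partly flattened diene would together make a central transition state.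

A sceptic starts with the path itself: is there one saddle point between the two sides, or a stop on the way? The path runs in one stage. The saddle point carries a single imaginary frequency of 552i cm-1. How do the two new bonds share that motion? Of the stretching of the two forming bonds in the imaginary mode, C3-C4 makes up 52%, and of the stretching of the two forming bonds in the imaginary mode, C9-O1 makes up 48%.

Lengths need a yardstick, and the finished ring supplies one: the path ends with a C3-C4 distance of 1.53 Å at the product end of the path and a C9-O1 distance of 1.41 Å. What, then, does the carbon-carbon contact measure at the saddle point? The optimised structure has a C3-C4 distance of 2.15 Å at the transition state; the forecast of 2.05 Å for C3-C4 is 0.10 Å shorter than the calculated value and counts as a hit. And the carbon-oxygen contact? The same structure has a C9-O1 distance of 1.96 Å. The forecast of 2.45 Å for C9-O1 is 0.49 Å longer than the calculated value. The guess that the carbon-carbon bond would be the shorter of the two does not hold.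

Distances alone leave open what each bond has become. A second measure comes in here: by bond order is meant the Wiberg bond order in the IAO basis, by charge the IAO charge, at B3LYP-D3(BJ)/def2-SVP. The saddle point shows C3-C4 with a bond order of 0.41 at the transition state and C9-O1 with a bond order of 0.40. The bonds of the old diene stand at C7-C2 with a bond order of 1.43, C3-C7 with a bond order of 1.41 and C2-C9 with a bond order of 1.43. The carbonyl bond has C4-O1 with a bond order of 1.46. What share of the whole change does this amount to? C3-C4 stands at 42% of its change in bond order, and C9-O1 stands at 41% of its change in bond order. The two forming bonds have made 41% of their change in bond order on average. The blind forecast that the transition state would be central holds: this is a central transition state.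

Before any energy can be quoted, its terms must be fixed: the setting, unless another is named: electronic energy, ωB97M-V/def2-TZVP//B3LYP-D3(BJ)/def2-SVP, the gas phase, with a barrier measured from the separated molecules. The transition state computed for this step is the exo one; the endo one lies lower in energy. Which pair of frontier orbitals lies closer? The gap from the HOMO of partner B to the LUMO of partner A at B3LYP-D3(BJ)/def2-SVP, 6.1 eV, is larger than the gap from the HOMO of partner A to the LUMO of partner B at B3LYP-D3(BJ)/def2-SVP, 4.9 eV. Does charge in fact pass between the molecules? Partner A has given up 0.15 e of charge at the transition state, and partner B has taken up 0.15 e of charge at the transition state.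

What has to be paid to reach this geometry? The electronic distortion energy of partner A at B3LYP-D3(BJ)/def2-SVP in the gas phase, 27.2 kcal/mol, is larger than that of partner B, 14.0 kcal/mol. Against that stands an electronic interaction energy of -21.8 kcal/mol between the two distorted partners at the transition state at B3LYP-D3(BJ)/def2-SVP in the gas phase. And what does the whole step deliver once the ring is closed? The calculation arrives at a -29.6 kcal/mol reaction energy in electronic energy between the separate, relaxed molecules of the two sides at ωB97M-V/def2-TZVP//B3LYP-D3(BJ)/def2-SVP in the gas phase.

One question remains, the height of the pass, and a careful reader will want it from more than one method. Level after level on the same structures (the saddle point and the minima on both sides, from B3LYP-D3(BJ)/def2-SVP), the barrier in electronic energy above the separated molecules in the gas phase reads 19.5 kcal/mol at B3LYP-D3(BJ)/def2-SVP, 19.2 kcal/mol at B3LYP-D3(BJ)/6-31G(d), 24.2 kcal/mol at M06-2X/6-311+G(d,p), 26.7 kcal/mol at M06-2X/def2-TZVP and 26.7 kcal/mol at ωB97M-V/def2-TZVP. The blind forecast of 28.0 kcal/mol for the barrier in electronic energy above the separated molecules at ωB97M-V/def2-TZVP//B3LYP-D3(BJ)/def2-SVP in the gas phase lies 1.3 kcal/mol over the calculated value and counts as a hit.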